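On seeing `c1cncc([N+:11]#[C-:8])c1.CO[c:5]1[n:2][n:6][c:1](OC)[n:4][n:9]1>>CO[C@@:5]12/[C:8](=[N:11]\c3cccnc3)[C@@:1](OC)([N:6]=[N:2]1)[N:4]=[N:9]2`, the forecaster pictured C8 as a carbene-like carbon adding across C1 and C5 of the ring.

As drawn, from left to right, this step is a [4+1] cycloaddition of an isocyanide to a 1,2,4,5-tetrazine.

Partner A is `[C-:8]#[N+:11]c1cccnc1`, which bears C8 and N11, and partner B is `CO[c:5]1[n:2][n:6][c:1](OC)[n:4][n:9]1`, which bears C1, N2, N4, C5, N6 and N9. Each of C1 and C5 bears a methoxy group, and N11 bears a pyridine ring. Two bonds form, C8-C5 and C8-C1. The six-membered ring becomes a bicyclic cage in which C8 bridges C1 and C5 and carries a double bond to N11, with N9-N4 and N6-N2 drawn as nitrogen-nitrogen double bonds.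

What should the crossing point look like? The forecaster reasoned that additions of this carbene-like kind should run unevenly. The forecaster expected C8 to lean toward one ring carbon first. One forming bond should then be considerably shorter than the other at the transition state, with C8-C1 the shorter and C8-C5 the longer. The forecaster judged that the bond orders would be only partly developed and the ring only beginning to pucker, and it concluded that the transition state would be central.

And how high should the climb be? The forecaster argued that the ring would be a strong electron acceptor and the isocyanide carbon its nucleophilic partner. It reasoned that the methoxy groups would weaken that acceptor character and raise the barrier. It thought the pyridine ring on N11 would make C8 less nucleophilic and push the barrier up again. The forecaster assumed that bringing two molecules into one would add an entropic cost on top of the electronic barrier. It concluded that these penalties should all appear in the free-energy barrier.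

Each of these claims now needs a computed answer, and the height of the climb comes first. The terms have to be fixed before any energy: here the level is ωB97M-V/def2-TZVP//B3LYP-D3(BJ)/def2-SVP in the gas phase, energies are told in free energy (low modes after Grimme, 1 atm) and a barrier is measured from the separated molecules, save where something else is named. The electronic climb comes to a barrier of 17.8 kcal/mol at B3LYP-D3(BJ)/def2-SVP in the gas phase, in electronic energy, above the separated molecules. The question as posed concerns free energy, and there the calculation finds a barrier of 35.2 kcal/mol at ωB97M-V/def2-TZVP//B3LYP-D3(BJ)/def2-SVP in the gas phase, in free energy (low modes after Grimme, 1 atm), above the separated molecules. The blind forecast of 26.0 kcal/mol for the barrier in free energy (low modes after Grimme, 1 atm) above the separated molecules at ωB97M-V/def2-TZVP//B3LYP-D3(BJ)/def2-SVP in the gas phase turned out 9.2 kcal/mol too low.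

Where does the step end? It closes with a reaction energy of 17.0 kcal/mol at ωB97M-V/def2-TZVP//B3LYP-D3(BJ)/def2-SVP in the gas phase, in free energy (low modes after Grimme, 1 atm), between the separate, relaxed molecules of the two sides.

What is the climb spent on? The electronic distortion energy of partner B at B3LYP-D3(BJ)/def2-SVP in the gas phase, 36.8 kcal/mol, is larger than that of partner A, 0.0 kcal/mol. The distorted partners then meet with an electronic interaction energy of -19.1 kcal/mol between the two distorted partners at the transition state at B3LYP-D3(BJ)/def2-SVP in the gas phase.

Next, the geometry: how far is C8 from each ring carbon? The optimised structure has a C8-C5 distance of 1.96 Å at the transition state. The forecast of 2.45 Å for C8-C5 turned out 0.49 Å too long. The other forming bond shows a C8-C1 distance of 1.96 Å. The forecast of 2.15 Å for C8-C1 turned out 0.19 Å too long. Set side by side, C8-C5 at the transition state, 1.96 Å, and C8-C1, 1.96 Å, are about the same. The forecast that C8-C1 would be considerably shorter than C8-C5 does not hold. For comparison, the finished bonds come to a C8-C5 distance of 1.57 Å at the product end of the path and a C8-C1 distance of 1.57 Å.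

One question remains, and it needs a yardstick. The bond orders are of Wiberg's kind, in the IAO basis and the charges are IAO charges, at B3LYP-D3(BJ)/def2-SVP. On that scale the calculation has a bond order of 0.42 for C8-C5 at the transition state and a bond order of 0.42 for C8-C1. In the ring, the nitrogen pairs show a bond order of 1.57 for N9-N4 and a bond order of 1.64 for N6-N2. As for the distance covered, C8-C5 has covered 49% of the way to its product bond order, and C8-C1 has covered 50% of the way to its product bond order. On average the two forming bonds stand at 49% of their change in bond order. The blind forecast that the transition state would be central holds: the transition state is central.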